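`C[C:9](C)=[S+:7][O-:6].C[Si](C)(C)C[C:2]#[CH:1]`

The question is what this step builds from its two molecules, and between which labelled atoms. Two methyl groups sit on C9 of the first molecule; on the second, C2 carries a methylene group bearing a trimethylsilyl group, and C1 carries one hydrogen: `C[C:9](C)=[S+:7][O-:6].C[Si](C)(C)C[C:2]#[CH:1]>>C[Si](C)(C)C[C:2]1=[CH:1][C:9](C)(C)[S:7][O:6]1`. The step drawn here, read from left to right, is a 1,3-dipolar cycloaddition of a sulfine (a thiocarbonyl oxide) to an alkyne.

The sulfine `C[C:9](C)=[S+:7][O-:6]` has C9 doubly bonded to S7 and O6 singly bonded to S7, with the formal positive charge on S7 and the formal negative charge on O6. The alkyne `C[Si](C)(C)C[C:2]#[CH:1]` has its triple bond between C1 and C2, with C1 at the end of the chain. The product `C[Si](C)(C)C[C:2]1=[CH:1][C:9](C)(C)[S:7][O:6]1` is a five-membered ring of C1, C2, O6, S7 and C9 that carries no formal charges. Two bonds form. The new bond C9-C1 joins the carbon bearing the two methyl groups to the terminal alkyne carbon, and the new bond O6-C2 joins the oxygen to the alkyne carbon bearing the methylene group. C9-S7 drops to a single bond. C1-C2, triple in the alkyne, is a double bond in the ring, and C1 still bears its hydrogen.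

The comparison is of electronic energies in the gas phase; both levels are run on one set of geometries, from B3LYP-D3(BJ)/def2-SVP; by reaction energy is meant the difference between the separate, relaxed molecules of the two sides. This step's reaction energy reads -60.7 kcal/mol at B3LYP-D3(BJ)/def2-SVP and -49.2 kcal/mol at ωB97M-V/def2-TZVP, a shift of +11.5 kcal/mol. For this class (679 counted steps), the same change of level shifts the reaction energy by +11.6 kcal/mol in the median, by +9.0 kcal/mol to +13.7 kcal/mol in eight of ten; this step, one of those counted, lies inside that span. With a further step of this class in hand, the estimate of the reaction energy at ωB97M-V/def2-TZVP is the value at B3LYP-D3(BJ)/def2-SVP plus 11.6 kcal/mol, with a margin of 2.6 kcal/mol, that span's farthest reach from its median; the margin is on the shift between the two levels alone, not on how accurate either level is. Applied to this step, the rule turns -60.7 kcal/mol into -49.1 kcal/mol (plus 11.6 kcal/mol); the calculation at ωB97M-V/def2-TZVP has -49.2 kcal/mol, 0.1 kcal/mol away, inside the margin.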